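I look at the drawing: `c1cccc(c1)Oc1cc(C2(Cn3[c:2]c(OC[CH:5]=[CH2:4])c(=O)c(C(=O)O)c3)CCCC2)ccc1>>c1c(cccc1)Oc1cc(ccc1)C1(CCCC1)Cn1cc(C(=O)O)c(=O)c2[c:2]1[CH2:4][CH:5]CO2`. C2 is a ring carbon with no hydrogen, and it carries the unpaired electron as drawn. On one side it touches the ring nitrogen. That nitrogen carries a methylene group tied to a cyclopentane ring. On the other side C2 touches the ring carbon that bears the allyl ether oxygen. C5 and C4 are the two alkene carbons of that allyl group, and C4 is the terminal methylene. The bond C4-C2 has to form. C4-C5 drops to a single bond. In the product C5 has the unpaired electron. As drawn, the step is an attack of an aryl radical on an allyl group that closes a six-membered ring.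

What should I make of the height and the forming bond? The forecaster reasoned that this radical would be very reactive. It thought that trading the weak alkene pi bond for a strong carbon-carbon single bond would release much energy. The forecaster expected an early transition state with a long forming bond. The forecaster argued that the short tether would have to bend at some cost in energy. It concluded that the closure should be somewhat harder than a simple addition. It expected the tether to make the forming bond a little tighter than in the most open additions.

Now the saddle point. The computed structure has C4-C2 of length 2.34 Å at the saddle. The guess of 2.32 Å for C4-C2 turned out 0.02 Å too short. For the alkene bond I set three pictures side by side: a C4-C5 distance of 1.32 Å at the reactant end of the path, a C4-C5 distance of 1.34 Å in the transition state and a C4-C5 distance of 1.49 Å at the product end of the path. The new bond in the product shows C4-C2 measuring 1.51 Å in the path's last minimum.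

Now the energies: the zero is the reactant-side minimum, with gas-phase electronic energy. Both energies and geometries rest on a neural network potential named OrbMol v2. How high is the step? The closure faces a 5.2 kcal/mol barrier. The blind forecast of 8.0 kcal/mol for the barrier ended up 2.8 kcal/mol too high. Where does the step land? The computation yields a reaction energy of -35.4 kcal/mol, from one end of the path to the other. A single initial conformer lies behind the barrier. The potential aims to copy ωB97M-V in def2-TZVPD.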